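What has to happen in this step, `CC(C)[C:6]([C:5](C)=[O:2])=[C:1]=[O:4].C1C[C:9](=[O:3])C1>>CC(C)[C:6]1=[C:5](C)[O:2][C:9]2(CCC2)[O:3][C:1]1=[O:4]`, and how high is its barrier?

Two bonds have to be made, O2-C9 and C1-O3, and no atom leaves either partner, so nothing breaks outright. Look at what each partner brings. In `C[C:5](=[O:2])[C:6](=[C:1]=[O:4])C(C)C` the carbon C6 carries an isopropyl group and two further carbon neighbours. One is C5, the carbonyl carbon of an acetyl group, with its oxygen O2. The other is C1, the middle carbon of the ketene unit that runs C6, C1, O4. In `[O:3]=[C:9]1CCC1` the four-membered ring holds one carbonyl carbon, C9, with its oxygen O3.

The new bonds join these two units crosswise: O2 of the acetyl group goes to the ring carbon C9, and O3 of the ring ketone goes to C1. Now do the bookkeeping on the drawn bonds. O2-C5 drops to a single bond, and C5-C6 rises to a double bond. C5 then carries O2, its methyl group and the double bond to C6. C6-C1 drops to a single bond. C1 is drawn with a double bond to O4 on both sides of the arrow, and it now carries O3 as well. C9-O3 drops to a single bond, so C9 carries four single bonds: to O2, to O3 and to its two ring neighbours.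

The result is `C[C:5]1=[C:6](C(C)C)[C:1](=[O:4])[O:3][C:9]2(CCC2)[O:2]1`. Its new six-membered ring runs C6, C5, O2, C9, O3, C1, and C9 is a spiro centre shared with the four-membered ring. All of these changes belong to one step with one saddle point.

Each number in a solvent rests on single points at the gas-phase geometries, in electronic energy at B3LYP-D3(BJ)/def2-SVP, and is set against the gas phase; the barrier is counted from the complex of the two partners; up to 0.5 kcal/mol counts as about the same.

The calculation gives this step a barrier of 10.3 kcal/mol in the gas phase.

Acetonitrile raises the barrier by 0.6 kcal/mol in the conductor-like model and raises it by 0.3 kcal/mol in SMD: the second counts as about the same as in the gas phase.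

Toluene raises the barrier by 0.3 kcal/mol in the conductor-like model and raises it by 0.1 kcal/mol in SMD: both count as about the same as in the gas phase.

Acetonitrile and toluene leave the barrier about where the other does, 0.3 kcal/mol apart, both in the conductor-like model.

Charges are IAO charges.

The labelled atoms are O2 and C5 of the acetyl group, C6, C1 and O4 of the ketene unit, and C9 and O3 of the ring carbonyl, and at them O2-C9 forms, C1-O3 forms, O2-C5 drops to a single bond, C5-C6 rises to a double bond, C6-C1 drops to a single bond and C9-O3 drops to a single bond.

The labelled atoms bear about as much charge, whatever its sign, at the transition state as at the reactant end of the path.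

Of every 100 steps computed alike whose labelled atoms bear about as much charge, signs aside, at the transition state, acetonitrile in the conductor-like model lowers the barrier in 47, leaves it about the same in 35 and raises it in 18: this step is one of the 18 with the higher barrier; in SMD acetonitrile leaves this step's barrier about the same.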